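Two dienes, `[CH2:1]=[CH:9]/[CH:4]=[CH:5]/Br` and `[CH2:1]=[CH:9]/[CH:4]=[CH:5]/C`, meet the same fluoroquinone, `O=C1C=CC(=O)[C:6](F)=[CH:2]1`. They differ in one group: bromine in the bromo member, a methyl group in the methyl member. That group stands on C5, a diene terminus that gains a bond in the reaction. The other terminus, C1, is a plain methylene end. On the quinone, C6 bears the fluorine and C2 bears a hydrogen, and these two carbons share the double bond that reacts. Two bonds form, C1-C2 and C5-C6, and a new six-membered ring closes onto the quinone ring. C4-C5, C1-C9 and C2-C6 each drop to a single bond, and C9-C4 rises to a double bond. In the product the varied group and the fluorine stand on neighbouring carbons, C5 and C6. At the transition state of either member the reacting atoms form a ring of six atoms, and the approach is exo.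

The forecaster reasoned that the supply of electrons from the diene would govern the barrier against an electron-poor quinone. The forecaster reasoned that a methyl group on C5 would donate density, raise the occupied frontier orbital of the diene and lower the barrier. It reasoned that bromine on that carbon would withdraw density and deactivate the terminus relative to an alkyl group. The forecaster thought that the contacts of each group with the fluorine would roughly cancel. The forecaster judged the electronic difference to be the decisive term. The forecaster concluded that the methyl member would have the lower barrier. It guessed a size for the gap between the two barriers as well.

What follows is electronic energy at ωB97M-V/def2-TZVP on geometries from B3LYP-D3(BJ)/def2-SVP in the gas phase wherever nothing else is named, with each barrier counted from the separated molecules. On the order of the two members, the blind forecast that the methyl member would have the lower barrier holds: the barrier in electronic energy above the separated molecules at ωB97M-V/def2-TZVP//B3LYP-D3(BJ)/def2-SVP in the gas phase for the bromo member, 18.7 kcal/mol, is higher than that for the methyl member, 16.8 kcal/mol. As for the size of the gap, the blind forecast of 2.5 kcal/mol for the gap by which the methyl member would lie below the other, both barriers taken in electronic energy above the separated molecules at ωB97M-V/def2-TZVP//B3LYP-D3(BJ)/def2-SVP in the gas phase, came out 0.6 kcal/mol too large, which counts as a hit. Between the two members, the barrier in electronic energy above the separated molecules at ωB97M-V/def2-TZVP//B3LYP-D3(BJ)/def2-SVP in the gas phase of the bromo member lies 1.9 kcal/mol above that of the methyl member.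

Attention now turns to the transition states. Bond orders are Wiberg bond orders in the IAO basis and charges are IAO charges, at B3LYP-D3(BJ)/def2-SVP. The transition state is early in both members. The varied group stands on C5. The next thing to ask about is the charge on that carbon. The charge on C5 at the transition state of the bromo member, -0.20 e, is more negative than that at the transition state of the methyl member, -0.07 e. Then come the two forming bonds, C5-C6 at the substituted terminus and C1-C2 at the methylene end. C1-C2 is further along than C5-C6 at the transition state of the methyl member. The evenness of the change in the two bonds appears in the synchronicity, and the synchronicity at the transition state of the bromo member, 0.75, is larger than that at the transition state of the methyl member, 0.66. Beyond that, the two members are about the same in the mean share of their change in bond order that the two forming bonds have made, the charge on C1, the charge on C2 and the charge on C6, all at the transition state. The step ends in the fused products, and the reaction energy in electronic energy between the separate, relaxed molecules of the two sides at ωB97M-V/def2-TZVP//B3LYP-D3(BJ)/def2-SVP in the gas phase for the methyl member, -44.7 kcal/mol, and that for the bromo member, -44.8 kcal/mol, are about the same. One last comparison of the two barriers remains: the barrier in electronic energy above the separated molecules at B3LYP-D3(BJ)/def2-SVP in the gas phase for the methyl member, 9.1 kcal/mol, is lower than that for the bromo member, 11.7 kcal/mol.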